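Look at the step through the forecaster's eyes: `CCC[S:8][O:1][CH2:3][C:4]#[CH:9]>>CCC[S@:8]([CH:9]=[C:4]=[CH2:3])=[O:1]`. As drawn, from left to right, this step is a [2,3]-sigmatropic rearrangement of a propargylic sulfenate to an allenyl sulfoxide. What comes to mind at a first glance? The forecaster pictured the lone pair of S8 attacking the alkyne end at C9 as C3-O1 gave way.

Now read the drawing with me. In the reactant, S8 carries the propyl chain and O1, O1 is joined to C3, and C3 is joined to C4, which has a triple bond to C9. In the product, S8 carries the propyl chain, O1 and C9. So C9-S8 forms and C3-O1 breaks, while C4-C3 rises to a double bond, O1-S8 rises to a double bond and C9-C4 drops to a double bond.

What can you say about the transition state from this drawing alone? The forecaster judged the step to be strongly exothermic, with a strong sulfur-oxygen double bond and a new carbon-sulfur bond to gain. The forecaster reasoned that the transition state should resemble the reactant and be early. That would leave the breaking bond only partly stretched, and the forming bond would still be long. And the height of the barrier? The forecaster judged the sulfur lone pair to be a good nucleophile, and it thought the five-membered transition state would be easy to reach. From these two points the forecaster inferred a value for the barrier, and it guessed a length for each of the two changing bonds.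

Now you can turn to the calculation. Energies are given in electronic energy at ωB97M-V/def2-TZVP//B3LYP-D3(BJ)/def2-SVP in the gas phase, unless something else is named, and a barrier is counted from the reactant at its lowest located minimum. What separates the two ends of the step? Between reactant and product stands a reaction energy in electronic energy between the separate, relaxed molecules of the two sides at ωB97M-V/def2-TZVP//B3LYP-D3(BJ)/def2-SVP in the gas phase that comes to -4.8 kcal/mol. And how high is the pass between them? Keeping the structures of the saddle point and of the minima on both sides as B3LYP-D3(BJ)/def2-SVP gave them, the barrier in electronic energy above the reactant at its lowest located minimum in the gas phase is 21.8 kcal/mol at B3LYP-D3(BJ)/def2-SVP, 19.7 kcal/mol at B3LYP-D3(BJ)/6-31G(d), 16.3 kcal/mol at B3LYP-D3(BJ)/def2-TZVP, 27.5 kcal/mol at M06-2X/6-311+G(d,p) and 22.5 kcal/mol at ωB97M-V/def2-TZVP. The blind forecast of 17.0 kcal/mol for the barrier in electronic energy above the reactant at its lowest located minimum at ωB97M-V/def2-TZVP//B3LYP-D3(BJ)/def2-SVP in the gas phase was 5.5 kcal/mol too low.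

What happens if you surround the molecule with a continuum? Going from the gas phase to a conductor-like polarizable continuum model of acetonitrile at B3LYP-D3(BJ)/def2-SVP, in electronic energy, moves the barrier, counted from the reactant at its lowest located minimum, by 0.4 kcal/mol, which counts as about the same. For the other medium, going from the gas phase to a conductor-like polarizable continuum model of toluene at B3LYP-D3(BJ)/def2-SVP, in electronic energy, moves the barrier, counted from the reactant at its lowest located minimum, by 0.2 kcal/mol, which counts as about the same.

Let us go to the geometry of the saddle point, and start with the bond that breaks. The path opens with a C3-O1 distance of 1.43 Å at the reactant end of the path, and the saddle point shows a C3-O1 distance of 1.87 Å at the transition state. The forecast of 1.95 Å for C3-O1 was 0.08 Å too long, which counts as a hit.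

Now look at the sulfur side. The path closes with a C9-S8 distance of 1.83 Å at the product end of the path, and the saddle point shows a C9-S8 distance of 2.28 Å at the transition state. The forecast of 2.45 Å for C9-S8 was 0.17 Å too long.

You need a yardstick for the next question: by bond order is meant the Wiberg bond order in the IAO basis, by charge the IAO charge, at B3LYP-D3(BJ)/def2-SVP. How far have the two bonds come at the saddle point? The calculation has a C9-S8 bond order of 0.42 at the transition state and a C3-O1 bond order of 0.49. The other bonds of the ring stand at a C4-C3 bond order of 1.41, an O1-S8 bond order of 1.11 and a C9-C4 bond order of 2.36.

What do the atoms at the ends of the sulfur-oxygen link show? Sulfur has 0.32 e on S8 at the reactant end of the path and 0.68 e on S8 at the transition state. Oxygen has -0.50 e on O1 at the reactant end of the path and -0.65 e on O1 at the transition state.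

Where on the path, then, does the saddle point stand? Along the path the bonds change in one stage. C9-S8 has made 51% of its change in bond order at the transition state, and C3-O1 has made 49% of its change in bond order. The two forming and breaking bonds have made 50% of their change in bond order on average, and at the transition state, C9-S8 and C3-O1 are about equally far along. Concerning the look of the saddle point, the blind forecast that the transition state would be early does not hold: the transition state is central.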